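The bonds to be made are read off `C/[CH:2]=[N+:6](/C)[O-:3].C[C:4]#[C:5]c1ccco1>>C[C@@H:2]1[N:6](C)[O:3][C:5](c2ccco2)=[C:4]1C`: C2-C4 and O3-C5 form. C2-N6 drops to a single bond, and the triple bond C4-C5 becomes a double bond. As drawn, from left to right, this step is a 1,3-dipolar cycloaddition of a nitrone to an alkyne. In the nitrone, C2 carries a methyl group and a hydrogen, N6 carries a methyl group, and O3 bears a formal negative charge beside the formal positive charge on N6. In the alkyne, C4 carries a methyl group and C5 carries the furan ring. In the product, C2, N6, O3, C5 and C4 make up a ring of five atoms, the formal charges are gone, and the furan ring stays attached to C5.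

What remains open is the energy. How high does the saddle point between these structures stand, and from what is that height counted? Does the number stay put when the same structures are evaluated with another method? A number for the barrier needs a convention: energies are given in electronic energy at ωB97M-V/def2-TZVP//B3LYP-D3(BJ)/def2-SVP in the gas phase and a barrier is counted from the separated molecules, unless something else is named. The calculation finds for this saddle point a barrier of 17.2 kcal/mol in electronic energy above the separated molecules at ωB97M-V/def2-TZVP//B3LYP-D3(BJ)/def2-SVP in the gas phase. The next question concerns the same geometries. Level after level on the same structures (the saddle point and the minima on both sides, from B3LYP-D3(BJ)/def2-SVP), the barrier in electronic energy above the separated molecules in the gas phase reads 11.7 kcal/mol at B3LYP-D3(BJ)/def2-SVP, 14.3 kcal/mol at M06-2X/6-31G(d), 10.6 kcal/mol at PBE0-D3(BJ)/def2-SVP and 17.2 kcal/mol at ωB97M-V/def2-TZVP. Two comparisons start from the method that supplied the geometries. From B3LYP-D3(BJ)/def2-SVP to M06-2X/6-31G(d)//B3LYP-D3(BJ)/def2-SVP the barrier, counted from the separated molecules, rises by 2.6 kcal/mol; both barriers are in electronic energy in the gas phase. From B3LYP-D3(BJ)/def2-SVP to PBE0-D3(BJ)/def2-SVP//B3LYP-D3(BJ)/def2-SVP the barrier, counted from the separated molecules, falls by 1.1 kcal/mol; both barriers are in electronic energy in the gas phase.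

The path leads to the ring `CC1=C(c2ccco2)ON(C)[C@H]1C`. The step has a reaction energy of -37.6 kcal/mol in electronic energy between the minima at the two ends of the path at B3LYP-D3(BJ)/def2-SVP in the gas phase. It has a reaction energy of -41.8 kcal/mol in electronic energy between the minima at the two ends of the path at ωB97M-V/def2-TZVP//B3LYP-D3(BJ)/def2-SVP in the gas phase.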